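Let us put the starting molecule on the board and read what sits where: `FC(F)(F)[C:7]([CH2:5][O:4][CH:6]=[CH2:3])=[CH2:2]`. We have an oxygen, O4, with a vinyl group on one side, C6 and C3, and a methylene, C5, on the other. C5 is bonded to C7, and C7 carries two things: the terminal methylene C2, by a double bond, and the trifluoromethyl group. The trifluoromethyl group is thus on the middle carbon of the three-carbon piece, and the two ends that have to meet, C3 and C2, bear only hydrogens.

Now we write the whole change: `FC(F)(F)[C:7]([CH2:5][O:4][CH:6]=[CH2:3])=[CH2:2]>>FC(F)(F)[C:7](=[CH2:5])[CH2:2][CH2:3][CH:6]=[O:4]`. C3-C2 forms and O4-C5 breaks. Around these two, C6-O4 rises to a double bond, and C5-C7 rises to a double bond. C3-C6 drops to a single bond, and C7-C2 drops to a single bond. What comes out is an aldehyde, `[CH2:5]=[C:7]([CH2:2][CH2:3][CH:6]=[O:4])C(F)(F)F`, with the trifluoromethyl group still on C7.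

Where is the fork? The bonds are the same in both paths. At the transition state the reacting atoms form a ring of six atoms, and that ring can be a chair or a boat; these are the names by which we call the two paths.

Before any number goes on the board, we ask what one would say from the drawing alone. The forecaster reasoned that a chair would keep the two partial bonds staggered, whereas a boat would eclipse them. It pictured C7 and C6 at bow and stern of the boat, with the trifluoromethyl group on C7 expected to point across the ring toward the hydrogen on C6. The forecaster thought that the pull of the group on the electrons at C2 would act alike on both paths. The forecaster expected that the chair path would have the lower barrier, and that the gap would be somewhat wider than in the parent without the group.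

We need a convention for what comes next: energies are given in electronic energy at ωB97M-V/def2-TZVP//B3LYP-D3(BJ)/def2-SVP in the gas phase, unless something else is named, and a barrier is counted from the reactant at its lowest located minimum. On the question of order, the blind forecast that the chair path would have the lower barrier holds: the barrier in electronic energy above the reactant at its lowest located minimum at ωB97M-V/def2-TZVP//B3LYP-D3(BJ)/def2-SVP in the gas phase on the boat path, 36.2 kcal/mol, is higher than that on the chair path, 31.6 kcal/mol. As for the size of the separation, the blind forecast of 6.0 kcal/mol for the gap by which the chair path would lie below the other, both barriers taken in electronic energy above the reactant at its lowest located minimum at ωB97M-V/def2-TZVP//B3LYP-D3(BJ)/def2-SVP in the gas phase, came out 1.4 kcal/mol too large, which counts as a hit.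

We set the two paths side by side: the barrier in electronic energy above the reactant at its lowest located minimum at ωB97M-V/def2-TZVP//B3LYP-D3(BJ)/def2-SVP in the gas phase of the boat path lies 4.6 kcal/mol above that of the chair path. From these two saddle points, the chair path is favoured over the boat path, of the paths computed.

Both paths start and end at the same molecules, and in the calculation the reaction energy in electronic energy between the separate, relaxed molecules of the two sides at ωB97M-V/def2-TZVP//B3LYP-D3(BJ)/def2-SVP in the gas phase on the chair path, -18.0 kcal/mol, and that on the boat path, -18.0 kcal/mol, are about the same.

What, then, sets the two saddle points apart? For that we look inside them, and we fix our terms: bond orders are Wiberg bond orders in the IAO basis and charges are IAO charges, at B3LYP-D3(BJ)/def2-SVP. On where the saddle points lie along the way, the transition state is central in both paths. Going through the reacting atoms one by one, we find that the two paths are about the same in the mean share of their change in bond order that the two forming and breaking bonds have made, the charge on O4, the charge on C5, the charge on C2 and the synchronicity, all at the transition state. One atom stands out, the vinyl terminus C3: the charge on C3 at the boat transition state, -0.34 e, is more negative than that at the chair transition state, -0.31 e.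

A last look goes to the level at which the geometries themselves were optimised, where the barrier in electronic energy above the reactant at its lowest located minimum at B3LYP-D3(BJ)/def2-SVP in the gas phase on the boat path, 31.1 kcal/mol, is higher than that on the chair path, 27.4 kcal/mol.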